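`C[CH:8]=[O:9].C/[N:4]=[CH:6]/C`

A methyl group sits on the carbonyl carbon C8 of the aldehyde, which also bears a hydrogen and the oxygen O9. The imine carries a methyl group on its nitrogen N4 and another on its carbon C6, and N4 and C6 are joined by the double bond. The step as drawn is `C[CH:8]=[O:9].C/[N:4]=[CH:6]/C>>C[N:4]1[CH:8](C)[O:9][CH:6]1C`. New bonds form between N4 and C8 and between C6 and O9, while C8-O9 and C6-N4 each drop to a single bond. The product is a ring of four atoms in which the nitrogen and the oxygen stand opposite each other.

From the structures one would expect the lone pair of N4 to be the most nucleophilic site and C8 the most electrophilic site, so N4 should attack C8 first. The oxygen O9 would then swing toward C6 to close the ring. The forecaster reasoned that this closure would come as a second stage behind a single saddle point. It concluded that the product would lie at best near the complex in energy and that the transition state would be late. The forecaster judged the barrier from the loss of two pi bonds and from the lack of a strongly withdrawing group on either partner.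

What follows is electronic energy at B3LYP-D3(BJ)/def2-SVP in the gas phase wherever nothing else is named, with each barrier counted from the complex of the two partners. Throughout, the bond orders are of Wiberg's kind, in the IAO basis. The distances to read along the path are N4-C8 and C6-O9. At 1% of the stretch of the path in which the bonds change the electronic energy at B3LYP-D3(BJ)/def2-SVP in the gas phase is 5.0 kcal/mol above the complex of the two partners, with N4-C8 at 2.36 Å (bond order 0.10), C6-O9 at 3.04 Å (0.01).

Where does the transition state lie? The transition state comes at 72% of the stretch of the path in which the bonds change. The blind forecast that the transition state would be late holds: judged by how far the bond changes have come, the transition state is late. The climb to this saddle point comes out as a barrier of 47.3 kcal/mol in electronic energy above the complex of the two partners at B3LYP-D3(BJ)/def2-SVP in the gas phase, beside a barrier of 47.6 kcal/mol in electronic energy above the complex of the two partners at ωB97M-V/def2-TZVP//B3LYP-D3(BJ)/def2-SVP in the gas phase. For the height of the barrier, the blind forecast of 35.0 kcal/mol for the barrier in electronic energy above the complex of the two partners at B3LYP-D3(BJ)/def2-SVP in the gas phase came out 12.3 kcal/mol too low.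

Do N4-C8 and C6-O9 change together or one after the other? The blind forecast that N4-C8 would change before C6-O9 along the path holds: along the path N4-C8 changes before C6-O9. In numbers, N4-C8 is half changed at 46% of the stretch of the path in which the bonds change, and C6-O9 is half changed at 77% of that stretch. How many stages does the path pass through? The blind forecast that the path would run in two stages does not hold: the path runs in one stage.

The bond to read next is C6-O9, with N4-C8 beside it. At 74% of the stretch of the path in which the bonds change the electronic energy at B3LYP-D3(BJ)/def2-SVP in the gas phase is 47.0 kcal/mol above the complex of the two partners, with N4-C8 at 1.49 Å (bond order 0.89), C6-O9 at 2.08 Å (0.41). At 74% of that stretch the path is not yet at its end: the energy there lies 44.1 kcal/mol above the minimum at the product end of the path. The calculation gives a 2.9 kcal/mol reaction energy in electronic energy between the minima at the two ends of the path at B3LYP-D3(BJ)/def2-SVP in the gas phase.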